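Let us start with what is drawn. The diene `[CH2:2]=[CH:4]/[CH:8]=[CH:1]/C(F)(F)F` carries a trifluoromethyl group on C1, one of its two reacting termini, while the other terminus, C2, is a plain methylene end. The partner `N#C/[CH:9]=[CH:5]\C#N` has one cyano group on each of its alkene carbons, C9 and C5, on the same side of the double bond. C2-C9 forms and C1-C5 forms, so a six-membered carbocycle closes. In the product `N#C[C@H:5]1[C@@H:9](C#N)[CH2:2][CH:4]=[CH:8][C@@H:1]1C(F)(F)F` the trifluoromethyl carbon C1 sits next to the cyano-bearing C5.

Before we look at any energy, we retell what a forecaster made of these drawings alone. The forecaster reasoned that the trifluoromethyl group pulls electron density out of the diene, and it reasoned that this weakens the match with a partner already depleted by two cyano groups. It thought that the group on C1 would get in the way of the incoming C5. The diene would also have to pay for reaching its reactive shape. Against that, the forecaster judged the dicyano alkene to be a very good acceptor. For the reaction energy, the forecaster argued that trading two pi bonds for two sigma bonds should release a great deal of energy, and it thought that three neighbouring substituents on the ring would take a bit of that away.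

Now we need a convention: the level is ωB97M-V/def2-TZVP//B3LYP-D3(BJ)/def2-SVP in the gas phase and the energies are given in electronic energy, unless something else is named; a barrier is counted from the separated molecules. For the exo saddle point, a ring of six reacting atoms, we write on the board a 20.7 kcal/mol barrier in electronic energy above the separated molecules at ωB97M-V/def2-TZVP//B3LYP-D3(BJ)/def2-SVP in the gas phase. On the height of that saddle point, the blind forecast of 20.0 kcal/mol for the barrier in electronic energy above the separated molecules at ωB97M-V/def2-TZVP//B3LYP-D3(BJ)/def2-SVP in the gas phase lies 0.7 kcal/mol under the calculated value and counts as a hit. The blind forecast of -35.0 kcal/mol for the reaction energy in electronic energy between the separate, relaxed molecules of the two sides at ωB97M-V/def2-TZVP//B3LYP-D3(BJ)/def2-SVP in the gas phase lies 13.0 kcal/mol over the calculated value.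

Next we walk along the kinds of energy for the same saddle point. With the vibrational ground state included, going from electronic energy to electronic energy with zero-point energy at B3LYP-D3(BJ)/def2-SVP in the gas phase raises the barrier, counted from the separated molecules, by 1.6 kcal/mol. Then going from electronic energy to enthalpy at B3LYP-D3(BJ)/def2-SVP in the gas phase moves the barrier, counted from the separated molecules, by 0.9 kcal/mol, which counts as about the same. The free energy comes next, and the calculation finds a 34.9 kcal/mol barrier in free energy (harmonic, 1 atm) above the separated molecules at ωB97M-V/def2-TZVP//B3LYP-D3(BJ)/def2-SVP in the gas phase. Treating the low modes differently, we get a 35.9 kcal/mol barrier in free energy (low modes after Grimme, 1 atm) above the separated molecules at ωB97M-V/def2-TZVP//B3LYP-D3(BJ)/def2-SVP in the gas phase. The standard state of a free energy for dissolved species is a fixed reference concentration of one mole per litre for every species, in place of a reference pressure. With that reference we have a 33.0 kcal/mol barrier in free energy (harmonic, 1 M) above the separated molecules at ωB97M-V/def2-TZVP//B3LYP-D3(BJ)/def2-SVP in the gas phase.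

Last, we keep the geometries and change the level: on the geometries optimised at B3LYP-D3(BJ)/def2-SVP, the saddle point's and those of the minima on both sides, the barrier in electronic energy above the separated molecules in the gas phase comes to 14.2 kcal/mol at B3LYP-D3(BJ)/def2-SVP, 23.7 kcal/mol at B3LYP/6-31G(d), 13.1 kcal/mol at B3LYP-D3(BJ)/6-31G(d), 20.7 kcal/mol at ωB97X-D/6-311+G(d,p) and 20.7 kcal/mol at ωB97M-V/def2-TZVP.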